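`Cl[c:8]1o[cH:2][cH:4][cH:7]1.O=C[C:1](Br)=[CH2:6]`

Let us start with the bonds. C8-C6 forms and C2-C1 forms; those are the two new bonds between the partners. In the furan ring, C8-C7 drops to a single bond and C4-C2 drops to a single bond, while C7-C4 rises to a double bond. In the other partner, C6-C1 drops to a single bond.

Now the molecules. We have `Cl[c:8]1o[cH:2][cH:4][cH:7]1`, a five-membered ring with chlorine on C8, and `O=C[C:1](Br)=[CH2:6]`, where C1 carries both the bromine and the aldehyde group and C6 is the methylene end. The methylene end goes to the carbon that bears chlorine, and the brominated carbon goes to C2. What we draw on the right is `O=C[C@@:1]1(Br)[C@H:2]2O[C@:8](Cl)([CH:7]=[CH:4]2)[CH2:6]1`, with the ring oxygen bridging C2 and C8. At the saddle point the reacting atoms form a ring of six atoms, and the arrangement is exo, with the aldehyde partner s-cis.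

The saddle point and the minima on both sides were optimised at B3LYP-D3(BJ)/def2-SVP in the gas phase; the other levels are single points on those geometries. Before we write any energy, the convention: energies are given in electronic energy at B3LYP-D3(BJ)/def2-SVP in the gas phase, unless something else is named, and a barrier is counted from the separated molecules.

What we want to know is this. How high is the barrier at the level of the geometries? What does the dispersion term do to it? And what happens to the number when we go to each of the other levels?

We take the dispersion term to begin with: at B3LYP-D3(BJ)/def2-SVP, in electronic energy, the D3(BJ) dispersion term lowers the barrier, counted from the separated molecules, by 9.8 kcal/mol. Next we change the level by name, one after another. Set against B3LYP-D3(BJ)/def2-SVP, PBE0-D3(BJ)/def2-TZVP//B3LYP-D3(BJ)/def2-SVP moves the barrier, counted from the separated molecules, by 0.3 kcal/mol, which counts as about the same, both in electronic energy in the gas phase. Set against B3LYP-D3(BJ)/def2-SVP, ωB97M-V/def2-TZVP//B3LYP-D3(BJ)/def2-SVP raises the barrier, counted from the separated molecules, by 5.4 kcal/mol, both in electronic energy in the gas phase.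

With the shifts on the board, we write the barriers themselves: the barrier in electronic energy above the separated molecules in the gas phase, always with the saddle point and the minima on both sides as optimised at B3LYP-D3(BJ)/def2-SVP, comes to 12.3 kcal/mol at B3LYP-D3(BJ)/def2-SVP, 22.2 kcal/mol at B3LYP/def2-SVP, 12.6 kcal/mol at PBE0-D3(BJ)/def2-TZVP and 17.7 kcal/mol at ωB97M-V/def2-TZVP.

That leaves the other side of the step. How does the product stand against the separated reactants at each of these levels? At the level of the geometries we find a reaction energy in electronic energy between the separate, relaxed molecules of the two sides at B3LYP-D3(BJ)/def2-SVP in the gas phase that comes to -12.5 kcal/mol. With the dispersion term left out, the calculation has a reaction energy in electronic energy between the separate, relaxed molecules of the two sides at B3LYP/def2-SVP//B3LYP-D3(BJ)/def2-SVP in the gas phase that comes to -2.9 kcal/mol. Then comes a reaction energy in electronic energy between the separate, relaxed molecules of the two sides at PBE0-D3(BJ)/def2-TZVP//B3LYP-D3(BJ)/def2-SVP in the gas phase that comes to -16.9 kcal/mol. The final entry on the board is a reaction energy in electronic energy between the separate, relaxed molecules of the two sides at ωB97M-V/def2-TZVP//B3LYP-D3(BJ)/def2-SVP in the gas phase that comes to -17.0 kcal/mol.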